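The ring of atoms in which the bonds change exists at the saddle point of this step, `c1coc([C@@H:6]([CH:2]=[CH2:7])[O:1][C:4]#[N:3])c1>>c1coc(/[CH:6]=[CH:2]\[CH2:7][N:3]=[C:4]=[O:1])c1`, and it has six members: O1, C4, N3, C7, C2 and C6, taken in that sequence around the ring.

How are these atoms joined in the reactant? They stand in an open chain with N3 and C7 at its two ends. N3 is the nitrogen of the cyano group, triply bonded to C4, and C4 is tied through O1 to C6. C6 is a stereocentre: it carries a hydrogen, the furan ring, O1 and C2. C2 is doubly bonded to the methylene end C7.

Which bonds must form and break to reach the product? N3 and C7 are the free ends of the chain, and N3-C7 forms as the new bond between them. O1-C6 breaks. A chain of the same six atoms is left, now with O1 and C6 at its ends.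

What becomes of the multiple bonds? C4-O1 rises to a double bond. N3-C4, triple in the reactant, drops to a double bond, and N3, C4 and O1 then make up the isocyanate group. Along the carbons, C6-C2 rises to a double bond and C2-C7 drops to a single bond.

What does the product look like as drawn? C7 is a methylene group between N3 and C2, and C6 is an alkene carbon attached to the furan ring. The furan ring and C7 stand cis across the new double bond. No bond of the furan ring is among those that change.

How high is the climb to this saddle point?

Each number in a solvent rests on single points at the gas-phase geometries, in electronic energy at B3LYP-D3(BJ)/def2-SVP, and is set against the gas phase; the barrier is counted from the minimum at the reactant end of the path; up to 0.5 kcal/mol counts as about the same. For the passage from cyanate to isocyanate the calculation finds a barrier of 7.3 kcal/mol in the gas phase. Acetonitrile lowers the barrier by 3.1 kcal/mol in the conductor-like model and lowers it by 3.6 kcal/mol in SMD. Toluene lowers the barrier by 1.5 kcal/mol in the conductor-like model and lowers it by 2.0 kcal/mol in SMD. Of the two solvents in the conductor-like model, acetonitrile gives the lower barrier, by 1.6 kcal/mol.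

The charges are IAO charges. The labelled atoms are O1, C4 and N3 of the cyanate group and C6, C2 and C7 of the carbon chain: at them N3-C7 forms, O1-C6 breaks, C4-O1 and C6-C2 rise to double bonds, N3-C4 drops to a double bond and C2-C7 drops to a single bond. Signs aside, the labelled atoms bear 0.11 e more charge at the transition state than at the reactant end of the path. Take 100 steps computed alike whose labelled atoms bear over 0.10 e more charge, signs aside, at the transition state: acetonitrile in the conductor-like model lowers the barrier in 64 of them, leaves it about the same in 20 and raises it in 16; this step is among the 64 with the lower barrier; in SMD acetonitrile lowers this step's barrier.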